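`O=C1CC[N+:5](=[CH2:4])[N-:2]1.C[Si](C)(C)[C:6]#[CH:9]>>C[Si](C)(C)[C:6]1=[CH:9][N:2]2C(=O)CC[N:5]2[CH2:4]1`

`O=C1CC[N+:5](=[CH2:4])[N-:2]1.COB(OC)[C:6]#[CH:9]>>COB(OC)[C:6]1=[CH:9][N:2]2C(=O)CC[N:5]2[CH2:4]1`

Read from left to right, both reactions drawn here are of one class: each is a 1,3-dipolar cycloaddition of an azomethine imine to an alkyne.

The same azomethine imine, `O=C1CC[N+:5](=[CH2:4])[N-:2]1`, reacts in the trimethylsilyl member and in the dimethoxyboryl member. Its ring has five atoms: two nitrogens, a carbonyl carbon and two methylene carbons. N5 carries a formal positive charge and a double bond to the exocyclic methylene carbon C4; N2, bonded to N5 and to the carbonyl carbon, carries a formal negative charge. The partner in each reaction is a terminal alkyne, with hydrogen on C9 and the substituent on C6: `C[Si](C)(C)[C:6]#[CH:9]` in the trimethylsilyl member, `COB(OC)[C:6]#[CH:9]` in the dimethoxyboryl member. Two new bonds form, C4-C6 and N2-C9. C4-N5 drops to a single bond, C6-C9 passes from a triple to a double bond, and no bond breaks as drawn. The one group that differs stands on C6, an end of the new C4-C6 bond: silicon with three methyl groups in the trimethylsilyl member, boron with two methoxy groups in the dimethoxyboryl member. Each product, `C[Si](C)(C)[C:6]1=[CH:9][N:2]2C(=O)CC[N:5]2[CH2:4]1` for the trimethylsilyl member and `COB(OC)[C:6]1=[CH:9][N:2]2C(=O)CC[N:5]2[CH2:4]1` for the dimethoxyboryl member, is neutral and holds two five-membered rings that share the nitrogen-nitrogen bond. The new ring contains the C6-C9 double bond, and the original ring keeps its carbonyl group.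

No structure is optimised anew for either level: the geometries are those of B3LYP-D3(BJ)/def2-SVP; no lower barrier is named where the two lie within 1.0 kcal/mol; the barriers are told in electronic energy, in the gas phase; for either member a barrier is the height above the separated molecules. For the trimethylsilyl member the barrier at M06-2X/def2-TZVP is 8.7 kcal/mol, for the dimethoxyboryl member it is 7.4 kcal/mol: the two lie 1.3 kcal/mol apart, and the dimethoxyboryl member has the lower barrier. At ωB97M-V/def2-TZVP the calculation gives 7.8 kcal/mol for the trimethylsilyl member and 6.5 kcal/mol for the dimethoxyboryl member; between the two lies a gap of 1.3 kcal/mol, the dimethoxyboryl member being the lower. The change from M06-2X/def2-TZVP to ωB97M-V/def2-TZVP moves the trimethylsilyl member's barrier by -0.9 kcal/mol and the dimethoxyboryl member's by -0.9 kcal/mol; the gap, the dimethoxyboryl member's barrier less the trimethylsilyl member's, stays at -1.3 kcal/mol: no move, to the tenth. Among 79 counted pairs that 92 reactions of the class form, the sizes of the moves have these medians: 0.9 kcal/mol for a barrier, 0.2 kcal/mol for a gap; for eight of ten gaps the move is 0.3 kcal/mol or less; among the 59 pairs with a called gap at M06-2X/def2-TZVP the order is the same at ωB97M-V/def2-TZVP for 59, the other way round for none and too close to call for none; the count holds this pair too. As for a further pair of this class, the gap at M06-2X/def2-TZVP carries over to ωB97M-V/def2-TZVP as it is, within 0.3 kcal/mol in eight cases of ten; the barriers themselves move at least twice as far: 0.9 kcal/mol in the median against 0.2 kcal/mol; none of these numbers says how accurate either level is. With 0.0 kcal/mol, the move of this pair's gap lies within the 0.3 kcal/mol that eight of ten keep; and the order stands: the lower barrier is the dimethoxyboryl member's at M06-2X/def2-TZVP and at ωB97M-V/def2-TZVP.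

How often such an estimate holds was counted on some computed cases of the class; for further cases it may hold less often.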